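The question: how high is the barrier of the step `COC[c:8]1o[cH:7][cH:5][cH:6]1.C[N:3]=[O:1]>>COC[C@@:8]12O[C@@H:7]([CH:5]=[CH:6]1)[O:1][N:3]2C`, and what does that number become at other levels of theory?

In `COC[c:8]1[cH:6][cH:5][cH:7]o1` the methoxymethyl group stands on C8, which is bonded to the ring oxygen and to C6. C7, on the other side of the ring oxygen, carries a hydrogen. In `C[N:3]=[O:1]` the methyl group stands on N3, which is doubly bonded to O1. The new bonds C8-N3 and C7-O1 join the two molecules, so N3 ends up on the carbon with the methoxymethyl group and O1 on C7. C6-C5 rises to a double bond, while C8-C6 and C5-C7 drop to single bonds and N3-O1 drops to a single bond. As drawn, from left to right, this step is a hetero-Diels-Alder reaction of a diene with a heterodienophile. The transition state is endo, and its reacting atoms form a ring of six atoms.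

The forecaster reasoned that the N3-O1 double bond should be a very reactive dienophile. It thought the ring a poor diene, since it would have to give up its stabilisation at the transition state. The forecaster expected the bond forming at C8 to add further cost. The forecaster judged that the barrier should lie somewhat under that of the same ring with an alkene. The forecaster reasoned that the weak pi bond between N3 and O1 should make the step run downhill. It expected the lost ring stabilisation and the bridged framework to cut into that gain.

Now to the calculation. Unless something else is named, an energy here is an electronic energy at ωB97M-V/def2-TZVP on geometries from B3LYP-D3(BJ)/def2-SVP in the gas phase, and a barrier is counted from the separated molecules. The saddle point stands at a barrier in electronic energy above the separated molecules at ωB97M-V/def2-TZVP//B3LYP-D3(BJ)/def2-SVP in the gas phase that comes to 16.6 kcal/mol. The blind forecast of 14.0 kcal/mol for the barrier in electronic energy above the separated molecules at ωB97M-V/def2-TZVP//B3LYP-D3(BJ)/def2-SVP in the gas phase lies 2.6 kcal/mol under the calculated value.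

The same structures can be taken through other levels. With the saddle point and the minima on both sides kept as optimised at B3LYP-D3(BJ)/def2-SVP, the barrier in electronic energy above the separated molecules in the gas phase comes to 11.3 kcal/mol at B3LYP-D3(BJ)/def2-SVP, 18.1 kcal/mol at B3LYP/6-31G(d), 15.5 kcal/mol at M06-2X/6-311+G(d,p), 14.1 kcal/mol at ωB97X-D/def2-SVP and 16.6 kcal/mol at ωB97M-V/def2-TZVP. Set against the level that supplied the geometries, the first comparison runs as follows: in electronic energy in the gas phase, the change from B3LYP-D3(BJ)/def2-SVP to B3LYP/6-31G(d)//B3LYP-D3(BJ)/def2-SVP raises the barrier, counted from the separated molecules, by 6.8 kcal/mol. The next comparison has the same reference: in electronic energy in the gas phase, the change from B3LYP-D3(BJ)/def2-SVP to M06-2X/6-311+G(d,p)//B3LYP-D3(BJ)/def2-SVP raises the barrier, counted from the separated molecules, by 4.1 kcal/mol. The third is of the same kind: in electronic energy in the gas phase, the change from B3LYP-D3(BJ)/def2-SVP to ωB97X-D/def2-SVP//B3LYP-D3(BJ)/def2-SVP raises the barrier, counted from the separated molecules, by 2.7 kcal/mol.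

Where does the step lead? The separated sides show a reaction energy in electronic energy between the separate, relaxed molecules of the two sides at ωB97M-V/def2-TZVP//B3LYP-D3(BJ)/def2-SVP in the gas phase that comes to -7.2 kcal/mol. The path shows a reaction energy in electronic energy between the minima at the two ends of the path at ωB97M-V/def2-TZVP//B3LYP-D3(BJ)/def2-SVP in the gas phase that comes to -3.3 kcal/mol. The same path also shows a reaction energy in electronic energy between the minima at the two ends of the path at B3LYP-D3(BJ)/def2-SVP in the gas phase that comes to 1.9 kcal/mol. The blind forecast of -11.0 kcal/mol for the reaction energy in electronic energy between the separate, relaxed molecules of the two sides at ωB97M-V/def2-TZVP//B3LYP-D3(BJ)/def2-SVP in the gas phase lies 3.8 kcal/mol under the calculated value.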